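We have this on the board: `Clc1ccc(-c2cccc[c:4]2[N+:2]#[C-:6])cc1>>Clc1ccc(-c2cccc[c:4]2[C:6]#[N:2])cc1`. C4 is a ring carbon of a benzene ring, and it carries the isocyano group through N2, with C6 at the open end. The ring position next to C4 carries a second benzene ring, and that ring has a chlorine para to the link between the rings. N2 bears a formal plus charge and C6 a formal minus charge, and the product drawn on the right shows neither.

As drawn, from left to right, this step is a rearrangement of an isocyanide to a nitrile.

C4-C6 forms and C4-N2 breaks in the same step, and nothing enters or leaves.

What should the climb cost? The forecaster reasoned that the price lies in bending the aryl group across from one end of the nitrogen-carbon unit to the other. It thought that C4 would be bound only loosely to both ends on the way. The forecaster judged that the chlorine on the distant ring would matter only slightly. From the structures one would expect the nitrile to be the more stable isomer, with the separated formal charges gone.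

Now we need numbers, and one convention for them: unless something else is named, an energy here is an electronic energy at ωB97M-V/def2-TZVP on geometries from B3LYP-D3(BJ)/def2-SVP in the gas phase, and a barrier is counted from the reactant at its lowest located minimum. For this step the calculation finds a 37.1 kcal/mol barrier in electronic energy above the reactant at its lowest located minimum at ωB97M-V/def2-TZVP//B3LYP-D3(BJ)/def2-SVP in the gas phase. The blind forecast of 36.0 kcal/mol for the barrier in electronic energy above the reactant at its lowest located minimum at ωB97M-V/def2-TZVP//B3LYP-D3(BJ)/def2-SVP in the gas phase lies 1.1 kcal/mol under the calculated value and counts as a hit.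

Let us walk through the kinds of energy on this same saddle point. Zero-point energy is the vibrational energy a molecule keeps even at its lowest vibrational level. Here we write down a 35.5 kcal/mol barrier in electronic energy with zero-point energy above the reactant at its lowest located minimum at ωB97M-V/def2-TZVP//B3LYP-D3(BJ)/def2-SVP in the gas phase. Going from electronic energy to electronic energy with zero-point energy at B3LYP-D3(BJ)/def2-SVP in the gas phase lowers the barrier, counted from the reactant at its lowest located minimum, by 1.6 kcal/mol. Next on our list comes a 35.3 kcal/mol barrier in enthalpy above the reactant at its lowest located minimum at ωB97M-V/def2-TZVP//B3LYP-D3(BJ)/def2-SVP in the gas phase. Going from electronic energy to enthalpy at B3LYP-D3(BJ)/def2-SVP in the gas phase lowers the barrier, counted from the reactant at its lowest located minimum, by 1.7 kcal/mol. The step after that brings a 35.7 kcal/mol barrier in free energy (harmonic, 1 atm) above the reactant at its lowest located minimum at ωB97M-V/def2-TZVP//B3LYP-D3(BJ)/def2-SVP in the gas phase. Going from electronic energy to free energy (harmonic, 1 atm) at B3LYP-D3(BJ)/def2-SVP in the gas phase lowers the barrier, counted from the reactant at its lowest located minimum, by 1.4 kcal/mol. With the low modes treated differently we have a 35.7 kcal/mol barrier in free energy (low modes after Grimme, 1 atm) above the reactant at its lowest located minimum at ωB97M-V/def2-TZVP//B3LYP-D3(BJ)/def2-SVP in the gas phase. Turning to the standard state, we note a 35.7 kcal/mol barrier in free energy (harmonic, 1 M) above the reactant at its lowest located minimum at ωB97M-V/def2-TZVP//B3LYP-D3(BJ)/def2-SVP in the gas phase. Both changes at once give a 35.7 kcal/mol barrier in free energy (low modes after Grimme, 1 M) above the reactant at its lowest located minimum at ωB97M-V/def2-TZVP//B3LYP-D3(BJ)/def2-SVP in the gas phase.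

Now we keep the geometries and change the method. On the geometries optimised at B3LYP-D3(BJ)/def2-SVP, the saddle point's and those of the minima on both sides, the barrier in electronic energy above the reactant at its lowest located minimum in the gas phase comes to 42.1 kcal/mol at B3LYP-D3(BJ)/def2-SVP, 37.4 kcal/mol at M06-2X/6-311+G(d,p), 38.3 kcal/mol at M06-2X/6-31G(d), 38.1 kcal/mol at M06-2X/def2-TZVP and 37.1 kcal/mol at ωB97M-V/def2-TZVP. Taking these one at a time, in electronic energy in the gas phase, the change from B3LYP-D3(BJ)/def2-SVP to M06-2X/6-31G(d)//B3LYP-D3(BJ)/def2-SVP lowers the barrier, counted from the reactant at its lowest located minimum, by 3.9 kcal/mol. Then in electronic energy in the gas phase, the change from B3LYP-D3(BJ)/def2-SVP to M06-2X/def2-TZVP//B3LYP-D3(BJ)/def2-SVP lowers the barrier, counted from the reactant at its lowest located minimum, by 4.0 kcal/mol. Finally, in electronic energy in the gas phase, the change from B3LYP-D3(BJ)/def2-SVP to M06-2X/6-311+G(d,p)//B3LYP-D3(BJ)/def2-SVP lowers the barrier, counted from the reactant at its lowest located minimum, by 4.8 kcal/mol.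

Where does the step lead? It ends in the nitrile, with a -20.0 kcal/mol reaction energy in electronic energy between the minima at the two ends of the path at ωB97M-V/def2-TZVP//B3LYP-D3(BJ)/def2-SVP in the gas phase. Beside that we write a -19.4 kcal/mol reaction energy in electronic energy between the minima at the two ends of the path at B3LYP-D3(BJ)/def2-SVP in the gas phase. The calculation also has a -20.0 kcal/mol reaction energy in electronic energy between the separate, relaxed molecules of the two sides at ωB97M-V/def2-TZVP//B3LYP-D3(BJ)/def2-SVP in the gas phase. The blind forecast of -21.0 kcal/mol for the reaction energy in electronic energy between the separate, relaxed molecules of the two sides at ωB97M-V/def2-TZVP//B3LYP-D3(BJ)/def2-SVP in the gas phase lies 1.0 kcal/mol under the calculated value and counts as a hit.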